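`C[C:3]1=[C:5](Oc2ccccc2)[CH2:4][CH:11]=[CH:2][CH2:10]1>>C[c:3]1[c:5](Oc2ccccc2)[cH:4][cH:11][cH:2][cH:10]1.[H][H]`

`C[C:3]1=[C:5](c2ccc([N+](=O)[O-])cc2)[CH2:4][CH:11]=[CH:2][CH2:10]1>>C[c:3]1[c:5](-c2ccc([N+](=O)[O-])cc2)[cH:4][cH:11][cH:2][cH:10]1.[H][H]`

One class holds both reactions shown: taken from left to right as drawn, either one is a loss of dihydrogen from a cyclohexa-1,4-diene to an arene.

The phenoxy member and the 4-nitrophenyl member share one ring and one change in its hydrogens. The left-hand side of each is a single molecule, a six-membered carbon ring in which C4 and C10 are methylene carbons, with H4 on C4 and H10 on C10, and C3 bears a methyl group. The right-hand side of each holds two molecules: the arene and dihydrogen. H4-H10 forms as the one bond of dihydrogen. H4-C4 and C10-H10 are lost, so C4 and C10 each carry one hydrogen on the right-hand side. C4-C5, C4-C11, C3-C10 and C10-C2, drawn single on the left-hand side, gain double-bond character. C5-C3 and C2-C11 are drawn double on the left-hand side and are arene ring bonds on the right-hand side.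

The one group that is changed stands on C5. In the phenoxy member, an oxygen atom links C5 to an unsubstituted phenyl ring. In the 4-nitrophenyl member, C5 is bonded directly to a carbon of a phenyl ring that bears a nitro group at the position opposite that bond. On both sides of each reaction, the group stands on an end of C4-C5 and C5-C3. It is next to C4, the carbon of H4-C4, and two ring bonds from C10, with C3 in between. On the right-hand side, the group and the methyl group stand on adjacent ring carbons.

Only the level changes; the reaction energies stay electronic and in the gas phase; structures are not part of the comparison: reactants and products are those optimised at B3LYP-D3(BJ)/def2-SVP for both levels; both reaction energies are defined alike: the difference between the separate, relaxed molecules of the two sides, with the left-hand side subtracted; lower means further towards the negative; at 1.0 kcal/mol or less apart, two reaction energies are too close to call.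

At M06-2X/def2-TZVP, 1.6 kcal/mol is computed as the reaction energy of the phenoxy member, 0.3 kcal/mol as that of the 4-nitrophenyl member: a difference of 1.3 kcal/mol, and the 4-nitrophenyl member lies lower.

At ωB97M-V/def2-TZVP the reaction energy of the phenoxy member is 3.2 kcal/mol and that of the 4-nitrophenyl member 1.8 kcal/mol: a difference of 1.4 kcal/mol, and the 4-nitrophenyl member lies lower.

The difference, the 4-nitrophenyl member's reaction energy less the phenoxy member's, is what a formal exchange would cost or give: the 4-nitrophenyl member's reaction forwards together with the phenoxy member's backwards.

From M06-2X/def2-TZVP to ωB97M-V/def2-TZVP, +1.6 kcal/mol is the shift of the phenoxy member's reaction energy and +1.5 kcal/mol that of the 4-nitrophenyl member's; the difference reads -1.3 kcal/mol at M06-2X/def2-TZVP and -1.4 kcal/mol at ωB97M-V/def2-TZVP and so changes by 0.1 kcal/mol.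

For 107 counted pairs from 71 reactions of the class, one reaction energy shifts by 1.5 kcal/mol and a pair's difference by 0.1 kcal/mol (median sizes); in eight pairs out of ten the difference changes by 0.2 kcal/mol at most; a lower member is named at M06-2X/def2-TZVP in 45 pairs; at ωB97M-V/def2-TZVP that member stays lower in 43, gives way in none, and the call is too close in 2; the pairs counted for the class include this pair.

In the case of one more pair from this class, the difference at M06-2X/def2-TZVP serves as the estimate at ωB97M-V/def2-TZVP, to within 0.2 kcal/mol eight times out of ten; the ranking is kept in 43 of 45 ranked pairs; one reaction energy alone shifts by 1.5 kcal/mol in the median, at least double the 0.1 kcal/mol of a difference; what is measured is the change of level, not the error of either level.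

In this pair the difference changes by 0.1 kcal/mol, within the rule's 0.2 kcal/mol; the ranking is the same both times: the 4-nitrophenyl member lies lower at M06-2X/def2-TZVP and at ωB97M-V/def2-TZVP.

How often such an estimate holds was counted on some computed cases of the class; for further cases it may hold less often.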